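`COC(=O)[N-:7]/[N+:6](C)=[N:8]/C.COC[C:1]#[CH:3]`

How do the bonds change when this azimine meets this alkyne, and how high is the barrier?

The bonds to be made are N8-C3 and N7-C1, and the reaction as drawn is `COC(=O)[N-:7]/[N+:6](C)=[N:8]/C.COC[C:1]#[CH:3]>>COC[C:1]1=[CH:3][N:8](C)[N:6](C)[N:7]1C(=O)OC`. The step drawn here, read from left to right, is a 1,3-dipolar cycloaddition of an azimine to an alkyne. Take the azimine, `C/[N:8]=[N+:6](\C)[N-:7]C(=O)OC`, on its own. It is an open chain of three nitrogen atoms. N7 stands at one end, carries the formal negative charge and bears a methoxycarbonyl group, an ester group joined through its carbonyl carbon. N6 stands in the middle, carries the formal positive charge and bears a methyl group. N8 stands at the other end, is joined to N6 by the double bond of the chain and bears a methyl group of its own. Now the alkyne, `[CH:3]#[C:1]COC`. Its triple bond joins C1 and C3. C3 is the terminal carbon and bears a hydrogen, and C1 is the internal carbon and bears a methoxymethyl group.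

Each end of the nitrogen chain meets one alkyne carbon: N8 is joined to C3, the carbon with the hydrogen, and N7 is joined to C1, the carbon with the methoxymethyl group. Nothing is broken outright, as the three nitrogens stay joined and the two carbons stay joined. N8-N6 drops to a single bond, and C3-C1 drops to a double bond. The product, `COC[C:1]1=[CH:3][N:8](C)[N:6](C)[N:7]1C(=O)OC`, holds a new ring of five atoms, three nitrogens in a row and two carbons, and it is drawn with no formal charges. N7 keeps its ester group, N6 and N8 their methyl groups, C1 its methoxymethyl group and C3 its hydrogen.

On geometries from B3LYP-D3(BJ)/def2-SVP throughout: electronic energies in the gas phase, with barriers from the separated molecules. This step's barrier reads 3.3 kcal/mol at B3LYP-D3(BJ)/def2-SVP and 9.3 kcal/mol at ωB97M-V/def2-TZVP, a move by +6.0 kcal/mol. In its class, 255 steps computed alike, the same change comes to +6.0 kcal/mol in the median and to between +3.8 kcal/mol and +7.3 kcal/mol in eight of ten: this step lies inside that span. For a next step of this class computed alike: add the class's median to the barrier at B3LYP-D3(BJ)/def2-SVP and allow for 2.2 kcal/mol: so near the sum came to the barrier at ωB97M-V/def2-TZVP in eight of ten or more of these steps. On this step itself 3.3 kcal/mol with the median added gives 9.3 kcal/mol, 0.0 kcal/mol from the 9.3 kcal/mol at ωB97M-V/def2-TZVP: within that allowance.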